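The forecaster saw the structures, the bonds that change, the level and the medium. It saw no number of the calculation. I start from the same place, with the step as drawn: `CN(C)C(=O)[CH:2]=[N+:6]=[N-:8].C[C:9]#[C:7]C(F)F>>CN(C)C(=O)[C@@H:2]1[N:6]=[N:8][C:9](C)=[C:7]1C(F)F`. The step drawn here, read from left to right, is a 1,3-dipolar cycloaddition of a diazo compound to an alkyne. Partner A is `CN(C)C(=O)[CH:2]=[N+:6]=[N-:8]`, which bears C2, N6 and N8, and partner B is `C[C:9]#[C:7]C(F)F`, which bears C7 and C9.

I read the drawing. C2 bears the dimethylamide group and one hydrogen. C7 bears the difluoromethyl group, and C9 bears the methyl group. Two bonds form, C2-C7 and N8-C9. A ring of five atoms closes, and it holds C2, N6, N8, C9 and C7.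

Now the forecaster's line, one step at a time. The forecaster reasoned that C2 is the nucleophilic end of the dipole. It reasoned that the difluoromethyl group makes C7 the favoured carbon for that attack, which is probably a mistake, as such a group usually directs a nucleophile to the far carbon, here C9. The amide group should slow the dipole somewhat, and the difluoromethyl group should activate the alkyne. The methyl group on C9 should donate a little, and that should make N8-C9 the weaker of the two contacts. The terminal nitrogen was thought to be the less nucleophilic end. The forecaster expected C2-C7 to be shorter than N8-C9 at the saddle point, and it expected N8-C9 to be quite long. The forecaster pictured the alkyne as still nearly linear at the saddle point, and it concluded that the transition state should be early. The forecaster reasoned that entropy loss should raise the barrier, and it reasoned that much of that loss is already paid in the complex.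

I leave the forecast there and take the calculation one thing at a time. The saddle point comes with a single imaginary frequency of 437i cm-1. The path has a single stage.

Start with C2-C7. The optimised structure has a C2-C7 distance of 2.25 Å at the transition state. The forecast of 2.25 Å for C2-C7 proved exactly right, which counts as a hit.

Then N8-C9. The calculation finds an N8-C9 distance of 2.26 Å. The forecast of 2.50 Å for N8-C9 proved 0.24 Å too long.

I want the product values too. The path closes with a C2-C7 distance of 1.49 Å at the product end of the path and an N8-C9 distance of 1.44 Å.

I turn from lengths to another measure. The bond orders are of Wiberg's kind, in the IAO basis and the charges are IAO charges, at B3LYP-D3(BJ)/def2-SVP. The bond order of C2-C7 at the transition state, 0.29, and that of N8-C9, 0.27, are about the same. The bonds of the partners stand at a C2-N6 bond order of 1.28 at the transition state, a C7-C9 bond order of 2.47 and an N6-N8 bond order of 2.27. How far have the forming bonds come? C2-C7 stands at 29% of its change in bond order, and N8-C9 stands at 25% of its change in bond order. On average the two forming bonds stand at 27% of their change in bond order. The blind forecast that the transition state would be early holds: this is an early transition state.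

Energy remains. Energies are given in free energy (low modes after Grimme, 1 M) at ωB97M-V/def2-TZVP//B3LYP-D3(BJ)/def2-SVP in the gas phase and a barrier is counted from the complex of the two partners, unless something else is named. I begin with the orbitals. The gap from the HOMO of partner A to the LUMO of partner B at B3LYP-D3(BJ)/def2-SVP, 6.7 eV, is larger than the gap from the HOMO of partner B to the LUMO of partner A at B3LYP-D3(BJ)/def2-SVP, 5.9 eV. On charge, partner A has given up 0.08 e of charge at the transition state, and partner B has taken up 0.08 e of charge at the transition state.

For the step from end to end I get a -44.7 kcal/mol reaction energy at ωB97M-V/def2-TZVP//B3LYP-D3(BJ)/def2-SVP in the gas phase, in free energy (low modes after Grimme, 1 M), between the minima at the two ends of the path. One number is left, the climb itself. The climb comes out as a barrier of 24.9 kcal/mol at ωB97M-V/def2-TZVP//B3LYP-D3(BJ)/def2-SVP in the gas phase, in free energy (low modes after Grimme, 1 M), above the complex of the two partners. The blind forecast of 22.0 kcal/mol for the barrier in free energy (low modes after Grimme, 1 M) above the complex of the two partners at ωB97M-V/def2-TZVP//B3LYP-D3(BJ)/def2-SVP in the gas phase proved 2.9 kcal/mol too low.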